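`C=C/[CH:8]=[N+:4](\C)[CH2-:1].CC[C:3]#[CH:5]`

What happens to the barrier of this ring closure when the ethyl group on C3 becomes a methoxymethyl group?

The ethyl member as drawn: `C=C/[CH:8]=[N+:4](\C)[CH2-:1].CC[C:3]#[CH:5]>>C=C[C@@H:8]1[N:4](C)[CH2:1][CH:5]=[C:3]1CC`. The methoxymethyl member as drawn: `C=C/[CH:8]=[N+:4](\C)[CH2-:1].COC[C:3]#[CH:5]>>C=C[C@H:8]1[N:4](C)[CH2:1][CH:5]=[C:3]1COC`. Both start from the same partner, `C=C/[CH:8]=[N+:4](/[CH2-:1])C`. In it, C8 carries the vinyl group, N4 is the cationic nitrogen and C1 is the methylene end. The alkyne is `[CH:5]#[C:3]CC` in the ethyl member and `[CH:5]#[C:3]COC` in the methoxymethyl member. Two bonds form, C8-C3 and C1-C5, and a ring of five atoms closes. C8-N4 drops to a single bond, and the triple bond C3-C5 ends as a double bond.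

So the change sits directly on a carbon that takes on a new bond. In both members a methylene carbon joins the group to C3. The ethyl group ends there in a methyl, while the methoxymethyl group has an oxygen next and then a methyl. C5, at the other end of the alkyne, keeps its hydrogen. Open for now: how high is each barrier, what charge does C3 carry, and where does each step end?

Start with the barrier. Unless something else is named, an energy here is an electronic energy at ωB97M-V/def2-TZVP on geometries from B3LYP-D3(BJ)/def2-SVP in the gas phase, and a barrier is counted from the separated molecules. In the calculation, going from the methoxymethyl member to the ethyl member raises the barrier in electronic energy above the separated molecules at ωB97M-V/def2-TZVP//B3LYP-D3(BJ)/def2-SVP in the gas phase by 2.6 kcal/mol, from -1.5 kcal/mol to 1.1 kcal/mol. Note to self: a minus sign on a barrier puts the saddle point beneath the separated molecules.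

Now the two saddle points. Bond orders are Wiberg bond orders in the IAO basis and charges are IAO charges, at B3LYP-D3(BJ)/def2-SVP. On position along the path, the transition state is early in both members.

The group stands on C3. The atom to ask about is C3 itself: what charge does it carry in each member? Here the charge on C3 at the transition state of the methoxymethyl member, -0.09 e, is more negative than that at the transition state of the ethyl member, -0.06 e.

Then the new bonds C8-C3 and C1-C5, and the other ring atoms they join: how do the two members compare there? The two members are about the same in the mean share of their change in bond order that the two forming bonds have made, the charge on C8, the charge on C1, the charge on C5 and the synchronicity, all at the transition state.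

Where does each step end? The reaction energy in electronic energy between the separate, relaxed molecules of the two sides at ωB97M-V/def2-TZVP//B3LYP-D3(BJ)/def2-SVP in the gas phase for the ethyl member, -83.2 kcal/mol, is higher than that for the methoxymethyl member, -84.7 kcal/mol.

Back to the barriers, with the method that made the geometries, where the barrier in electronic energy above the separated molecules at B3LYP-D3(BJ)/def2-SVP in the gas phase for the methoxymethyl member, -3.6 kcal/mol, is lower than that for the ethyl member, -1.2 kcal/mol.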